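Two bonds have to be made in `C1CC1[C:8]#[N+:3][O-:2].CO[C:5]#[CH:4]>>CO[c:5]1[c:8](C2CC2)[n:3][o:2][cH:4]1`: C8-C5 and O2-C4. None has to be broken outright: every atom pair joined on the left stays joined on the right. One partner, `[O-:2][N+:3]#[C:8]C1CC1`, has C8 carrying the cyclopropyl group and triply bonded to N3; N3 bears the formal positive charge and is joined to O2, which bears the formal negative one. The other partner, `[CH:4]#[C:5]OC`, has C5 carrying the methoxy group and triply bonded to C4, the end that holds the hydrogen. On the right, both groups remain, now on the neighbouring ring atoms C8 and C5, and both formal charges are gone. The new ring holds five atoms: O2, N3, C8, C5 and C4. Within it, O2 is bonded to N3 and C4, and C8 to N3 and C5.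

As drawn, from left to right, this step is a 1,3-dipolar cycloaddition of a nitrile oxide to an alkyne.

C8-N3 and C5-C4, triple as drawn on the left, are ring bonds as drawn on the right. With the drawn structures read, what is open concerns the path: its height, the place of its transition state, and the distances between the atoms that join. In what follows, energies are given in electronic energy at B3LYP-D3(BJ)/def2-SVP in the gas phase and a barrier is counted from the complex of the two partners, unless something else is named. In the same way, the bond orders are of Wiberg's kind, in the IAO basis and the charges are IAO charges.

How high does the transition state stand? The calculation arrives at a barrier that comes to 17.2 kcal/mol above the complex of the two partners, in electronic energy at B3LYP-D3(BJ)/def2-SVP in the gas phase. Beside it stands a barrier that comes to 20.1 kcal/mol above the complex of the two partners, in electronic energy at ωB97M-V/def2-TZVP//B3LYP-D3(BJ)/def2-SVP in the gas phase.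

Where on the way from one end to the other does the transition state lie? The transition state lies at 22% of the stretch of the path in which the bonds change. Judged by how far the bond changes have come at the transition state, 19% on average (under 40% early, over 60% late), the transition state is early; the per cent of the stretch says where it lies on the way, which is another measure. The path has a single stage.

How far apart do C8 and C5 stand on the path, and O2 and C4? At 26% of the stretch of the path in which the bonds change, the electronic energy at B3LYP-D3(BJ)/def2-SVP in the gas phase is 17.0 kcal/mol above the complex of the two partners, with C8-C5 at 2.15 Å (bond order 0.30), O2-C4 at 2.36 Å (0.23). Then C8-C5 and O2-C4 once more: at 99% of that stretch the energy is -65.7 kcal/mol, with C8-C5 at 1.47 Å (bond order 1.12), O2-C4 at 1.46 Å (1.05).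

The point at 99% of that stretch is not the path's end: its energy stands 13.0 kcal/mol above the minimum at the product end of the path. For the whole step the calculation finds a reaction energy that comes to -78.7 kcal/mol between the minima at the two ends of the path, in electronic energy at B3LYP-D3(BJ)/def2-SVP in the gas phase.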